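In `C[N+:4](=[CH2:2])[N-:5]C(=O)C(F)(F)F.[CH:6]#[CH:7]>>C[N:4]1[CH2:2][CH:6]=[CH:7][N:5]1C(=O)C(F)(F)F`, N5 carries a trifluoroacetyl group through its carbonyl carbon, and its neighbour N4 carries a methyl group. The step drawn here, read from left to right, is a 1,3-dipolar cycloaddition of an azomethine imine to an alkyne. The azomethine imine `[CH2:2]=[N+:4](C)[N-:5]C(=O)C(F)(F)F` is one molecule with two formal charges on adjacent nitrogens: plus on N4, minus on N5. N4 is joined to the methylene carbon C2 by a double bond, and C2 bears two hydrogens and no other group. The reacting atoms of this molecule are the two ends of the three-atom chain C2, N4, N5, with N4 in the middle. Its partner `[CH:6]#[CH:7]` is ethyne, an alkyne with no substituent: C6 and C7 are joined by a triple bond, and each bears one hydrogen. On the product side stands one neutral molecule, `C[N:4]1[CH2:2][CH:6]=[CH:7][N:5]1C(=O)C(F)(F)F`, with a five-membered ring of C2, C6, C7, N5 and N4. Two bonds are new: C2-C6 forms between the methylene end and one alkyne carbon, and N5-C7 forms between the acylated nitrogen and the other alkyne carbon. C2-N4 drops to a single bond, and C6-C7 goes from triple to double, the one double bond of the ring. No bond is gone outright, and both formal charges have disappeared. A single level serves throughout, B3LYP-D3(BJ)/def2-SVP in the gas phase, for geometries and harmonic frequencies too; throughout this class two molecules become one; for both reaction energies the reactant side's energy is taken off the product side's: a difference between the separate, relaxed molecules of the two sides. For this step the calculation gives a reaction energy of -62.8 kcal/mol in electronic energy and of -57.7 kcal/mol with zero-point energy: its correction is +5.1 kcal/mol. Zero-point energy is what vibrations hold even at absolute zero; one molecule made from two has more vibrations than the two had together. Over all 22,029 computed steps in which two molecules become one, whatever their class, none larger than 28 non-hydrogen atoms, +4.5 kcal/mol is the median correction, and from +3.4 kcal/mol to +5.6 kcal/mol lie four in five; where no class is known, add 4.5 kcal/mol to the electronic reaction energy and keep a margin of 1.1 kcal/mol. That margin comes from the classes counted, most of them cycloadditions, and holds less often outside them. The 137 steps counted for this class have their median correction at +4.4 kcal/mol, and four in five of the corrections lie between +4.0 kcal/mol and +4.7 kcal/mol; this step's own correction lies over that range. For a further step of the class: add 4.4 kcal/mol to its electronic reaction energy to obtain the one with zero-point energy; margin 0.4 kcal/mol, that range's farthest reach from its median; it is the correction's spread that the margin measures: how accurate the reaction energy is at this level is another matter. On this step, by the count of molecules alone, -62.8 kcal/mol plus 4.5 kcal/mol gives -58.3 kcal/mol, 0.6 kcal/mol from the computed -57.7 kcal/mol: inside the count's margin of 1.1 kcal/mol. The class's rule on this step: -62.8 kcal/mol plus 4.4 kcal/mol gives -58.4 kcal/mol, 0.7 kcal/mol from the computed -57.7 kcal/mol, outside the class's margin of 0.4 kcal/mol; here the coarser rule comes nearer.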